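Bonds to make and break in `N#C[C:8]1=[C:5](C2CCC2)[C@@H:2]2O[C@H:4]1[CH:7]=[CH:3]2>>N#C[c:8]1[c:5](C2CCC2)[cH:2]o[cH:4]1.[CH:3]#[CH:7]`: C2-C3 and C4-C7 break, and no bond forms between atoms that start out unbonded. As drawn, from left to right, this step is a retro-Diels-Alder loss of an alkyne from a 7-oxanorbornadiene to a furan. Left side, for my notes: `N#C[C:8]1=[C:5](C2CCC2)[C@H:2]2[CH:3]=[CH:7][C@@H:4]1O2` is one bicyclic molecule with C2 and C4 as its two bridgeheads. Each bridgehead carries one hydrogen and is drawn with a defined configuration. Three bridges join them: a single oxygen atom, the pair C3 and C7, and the pair C5 and C8. The ring system has two drawn double bonds, C5-C8 and C7-C3. C3 and C7 carry one hydrogen each, whereas neither C5 nor C8 carries a hydrogen: the cyclobutyl group sits on C5 and the cyano group on C8. Right side, two separate molecules. The first, `N#C[c:8]1[cH:4]o[cH:2][c:5]1C1CCC1`, is the furan, a five-membered ring made of the oxygen with C2, C5, C8 and C4. The second, `[CH:3]#[CH:7]`, is the alkyne, ethyne, made of C3 and C7, and in it C7-C3 rises to a triple bond. In the furan as drawn with alternating bonds, C5-C8 drops to a single bond, and C2-C5 and C8-C4 each rise to a double bond. The defined configurations at C2 and C4 are gone on this side. The geometries, the harmonic frequencies and the energies all come from one level, B3LYP-D3(BJ)/def2-SVP in the gas phase; throughout this class one molecule becomes two; a reaction energy here is the product side's energy less the reactant side's, taken between the separate, relaxed molecules of the two sides; each species counts as an ideal gas at 1 atm, 298.15 K. This step's reaction energy: 17.1 kcal/mol in electronic energy, 2.4 kcal/mol in free energy; the correction is -14.7 kcal/mol. One molecule ends as two, so vibration has turned into free motion: the entropy term alone comes to -12.0 kcal/mol; the remaining -2.7 kcal/mol of the correction comes from zero-point energy and thermal enthalpy. Taking every class together, over 8,144 computed steps in which one molecule becomes two, none larger than 24 non-hydrogen atoms, -15.1 kcal/mol is the median correction, and from -17.1 kcal/mol to -13.3 kcal/mol lie four in five; a step of an unknown class can go by this: take 15.1 kcal/mol off its electronic reaction energy, give or take 2.0 kcal/mol. That margin comes from the steps counted, most of which lose a small molecule, and does not hold for every class: many steps that split a molecule take off about 18 kcal/mol. The 242 steps counted for this class have their median correction at -15.6 kcal/mol, and four in five of the corrections lie between -17.3 kcal/mol and -14.8 kcal/mol; this step lies over that range. On a further step of the class the estimate of the reaction energy in free energy is its electronic reaction energy less 15.6 kcal/mol, give or take 1.7 kcal/mol (how far that range reaches from its median); both margins are on the correction between the two kinds of energy, neither on the level's own error. For this step the coarser estimate is 2.0 kcal/mol, the computed value 2.4 kcal/mol: 0.4 kcal/mol away, inside the coarser rule's margin of 2.0 kcal/mol. The class's rule yields 17.1 kcal/mol less 15.6 kcal/mol, that is 1.5 kcal/mol, and leaves 0.9 kcal/mol to the computed 2.4 kcal/mol: inside the class's margin of 1.7 kcal/mol; the nearer estimate is the coarser one; since the class's margin is the longer side of the class's range, a step beyond the end nearer the median can still lie inside that margin.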